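`O=[C:4]1[O:5][C@@H:9]2[CH:7]=[CH:10][C@@:1]1(F)[CH:8]=[CH:2]2>>O=[C:4]=[O:5].F[c:1]1[cH:10][cH:7][cH:9][cH:2][cH:8]1`

`O=[C:4]1[O:5][C@@H:9]2[CH:7]=[CH:10][C@@:1]1(F)[CH:8]=[C:2]2c1ccco1>>O=[C:4]=[O:5].F[c:1]1[cH:10][cH:7][cH:9][c:2](-c2ccco2)[cH:8]1`

The two reactions drawn here belong to one class: read from left to right, each is a retro-Diels-Alder loss of carbon dioxide from the bicyclic adduct of a 2-pyrone and an alkyne.

One thing separates the two structures: the hydrogen member carries a hydrogen on C2, and the 2-furyl member carries a 2-furyl group there, joined through the furan carbon next to the furan oxygen. The rest of the two drawings is identical, and the atom labels run alike. Each reactant is a bridged bicycle with C1 and C9 as its bridgeheads. C1 bears the fluorine and C9 a hydrogen. Three bridges link them: the lactone unit, with carbonyl carbon C4 on C1 and ring oxygen O5 on C9; the alkene C10-C7, with C10 on C1 and C7 on C9; and the alkene C8-C2, with C8 on C1 and C2 on C9. In both members two bonds break, C1-C4 and C9-O5, and none forms. C4 and O5 leave with the carbonyl oxygen as carbon dioxide, and O5-C4 rises to a double bond. The carbons left behind, C1, C10, C7, C9, C2 and C8, form a benzene ring. C2 neither gains nor loses a bond to another atom. It sits directly next to C9, the bridgehead that gives up O5, and C8 stands between it and C1. Both members give carbon dioxide. The hydrogen member also gives fluorobenzene, and the 2-furyl member gives a fluorobenzene with the 2-furyl group on C2, with C8 between the carbon holding fluorine and the carbon holding the furan.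

The energies in both media rest on the geometries optimised in the gas phase; no lower barrier is named where the two lie within 1.0 kcal/mol; the numbers compared are electronic energies at B3LYP-D3(BJ)/def2-SVP; either member's barrier starts from the reactant at its lowest located minimum. The hydrogen member comes to a barrier of 13.1 kcal/mol in the gas phase, the 2-furyl member to one of 15.0 kcal/mol: the hydrogen member has the lower barrier, by 1.9 kcal/mol. For the hydrogen member the barrier in a conductor-like polarizable continuum model of toluene is 12.6 kcal/mol, for the 2-furyl member it is 14.8 kcal/mol; the hydrogen member's is the lower by 2.2 kcal/mol. Set against the gas phase, the conductor-like model of toluene moves the hydrogen member's barrier by -0.5 kcal/mol and the 2-furyl member's by -0.2 kcal/mol; the gap between the two, counted as the 2-furyl member's barrier less the hydrogen member's, changes from +1.9 kcal/mol to +2.2 kcal/mol, by 0.3 kcal/mol. For the 329 pairs counted in this class, which 247 reactions make up, a single barrier moves by a median of 0.5 kcal/mol, the gap of a pair by a median of 0.2 kcal/mol, signs left aside; eight of ten gaps stay within 0.4 kcal/mol; 129 of the pairs have a gap that is called in the gas phase: in the conductor-like model of toluene the order is kept in 115 of these, turned round in none and too close to call in 14; this pair is one of those counted. For a further pair of this class, what the gap is in the gas phase serves as the estimate in the conductor-like model of toluene, and eight of ten stay within 0.4 kcal/mol of that; a barrier by itself moves by 0.5 kcal/mol in the median, at least twice as far as a gap (0.2 kcal/mol); these numbers are on the change of medium alone, not on how true the continuum model is. With 0.3 kcal/mol, the move of this pair's gap lies within the allowance of 0.4 kcal/mol; the order of the two holds, with the hydrogen member the lower in the gas phase as in the conductor-like model of toluene.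

How often such an estimate holds was counted on some computed cases of the class; for further cases it may hold less often.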